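How high is the barrier of this step, and how much does that number depend on the level of theory?

Start with the bicycle as drawn, `CC(=O)O[C@H]1C[C@@H:9]2[CH:2]=[N:7][C@@:5]1(C)[N:1]=[N:3]2`. Its two bridgehead atoms are C5 and C9. C5 carries a methyl group and is bonded to the ring carbon that bears the acetoxy group. C9 carries a hydrogen and is bonded to a methylene group. Three bridges of two atoms each join these bridgeheads: N1 and N3 with their nitrogen-nitrogen double bond, C2 and N7 with their carbon-nitrogen double bond, and the saturated bridge with the acetoxy group on it.

The reaction as drawn is `CC(=O)O[C@H]1C[C@@H:9]2[CH:2]=[N:7][C@@:5]1(C)[N:1]=[N:3]2>>CC(=O)O[C@H]1C[CH:9]=[CH:2][N:7]=[C:5]1C.[N:3]#[N:1]`. C5-N1 and N3-C9 break, and N1 and N3 leave as dinitrogen. C5-N7 rises to a double bond, C9-C2 rises to a double bond, N1-N3 rises to a triple bond, and C2-N7 drops to a single bond. The ring that stays behind has six atoms: the acetoxy carbon, the methylene carbon, C9, C2, N7 and C5.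

As drawn, from left to right, this step is a retro-Diels-Alder loss of dinitrogen from the bicyclic adduct of an azine and an alkene.

The saddle point and the minima on both sides were optimised at B3LYP-D3(BJ)/def2-SVP, and every other level here is a single point on those geometries. Two questions are open. How high is the saddle point above the bicycle? And how far does that height differ from one level to another?

Barriers are counted from the reactant at its lowest located minimum; unless something else is named they are given in electronic energy, in the gas phase, at B3LYP-D3(BJ)/def2-SVP. On the geometry's own level, the calculation finds a barrier of 6.5 kcal/mol in electronic energy above the reactant at its lowest located minimum at B3LYP-D3(BJ)/def2-SVP in the gas phase. For the whole step there is a reaction energy of -32.2 kcal/mol in electronic energy between the separate, relaxed molecules of the two sides at B3LYP-D3(BJ)/def2-SVP in the gas phase.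

Take the other basis set on the same functional next. That single point gives a barrier of 6.5 kcal/mol in electronic energy above the reactant at its lowest located minimum at B3LYP-D3(BJ)/6-31G(d)//B3LYP-D3(BJ)/def2-SVP in the gas phase. Its figure for the whole step is a reaction energy of -30.3 kcal/mol in electronic energy between the separate, relaxed molecules of the two sides at B3LYP-D3(BJ)/6-31G(d)//B3LYP-D3(BJ)/def2-SVP in the gas phase. Set against B3LYP-D3(BJ)/def2-SVP, B3LYP-D3(BJ)/6-31G(d)//B3LYP-D3(BJ)/def2-SVP moves the barrier, counted from the reactant at its lowest located minimum, by 0.0 kcal/mol, which counts as about the same, both in electronic energy in the gas phase.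

The remaining level changes both the functional and the basis set. Here the saddle point stands at a barrier of 9.4 kcal/mol in electronic energy above the reactant at its lowest located minimum at PBE0-D3(BJ)/def2-TZVP//B3LYP-D3(BJ)/def2-SVP in the gas phase. The whole step comes to a reaction energy of -27.9 kcal/mol in electronic energy between the separate, relaxed molecules of the two sides at PBE0-D3(BJ)/def2-TZVP//B3LYP-D3(BJ)/def2-SVP in the gas phase. Set against B3LYP-D3(BJ)/def2-SVP, PBE0-D3(BJ)/def2-TZVP//B3LYP-D3(BJ)/def2-SVP raises the barrier, counted from the reactant at its lowest located minimum, by 3.0 kcal/mol, both in electronic energy in the gas phase.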